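In the reaction `CCOC(=O)[C:3]#[N+:7][S-:2].C[C:9](C)=[CH:6]C=O>>CCOC(=O)[C:3]1=[N:7][S:2][C:9](C)(C)[C@H:6]1C=O`, which bonds have to change, and how high is the barrier?

Let us start with the bonds. C3-C6 and S2-C9 are the two that have to be made, and no bond breaks outright: C3-N7 drops to a double bond and C6-C9 drops to a single bond.

Now read each partner as drawn. In the ester partner, the ethyl ester group stands on C3, C3 is triply bonded to N7, and N7 is bonded to S2; N7 bears the formal plus charge and S2 the formal minus charge. In the aldehyde partner, C9 carries two methyl groups and is double-bonded to C6, and C6 carries one hydrogen and the aldehyde group.

So the reacting ends can be read off. C3 and S2 are the two ends of the three-atom chain, and C6 and C9 are the two ends of the double bond. Join end to end and a ring closes: S2 meets C9, the carbon with the two methyl groups, and C3 meets C6, the carbon with the aldehyde group.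

The product as drawn holds a five-membered ring, and its atoms run C3, N7, S2, C9, C6 and back to C3. It is neutral as drawn, with no formal charge left on N7 or S2. C3 keeps its ester group and has a double bond to N7 and a single bond to C6. S2 is singly bonded to N7 and C9. C9 keeps both methyl groups, and C6 keeps its hydrogen and the aldehyde group and is a stereocentre as drawn. The ester group and the aldehyde group pass through unchanged.

This is one step, from the two partners to the product, with one saddle point between them. How high does that saddle point stand?

Each number in a solvent rests on single points at the gas-phase geometries, in electronic energy at B3LYP-D3(BJ)/def2-SVP, and is set against the gas phase; the barrier is counted from the complex of the two partners; up to 0.5 kcal/mol counts as about the same. For the step as drawn, the calculation finds a barrier of 10.4 kcal/mol in the gas phase. In acetonitrile the conductor-like model raises the barrier by 0.3 kcal/mol and SMD raises it by 0.5 kcal/mol: both count as about the same as in the gas phase. In toluene the conductor-like model raises the barrier by 0.2 kcal/mol and SMD raises it by 0.6 kcal/mol: the first counts as about the same as in the gas phase. Acetonitrile and toluene leave the barrier about where the other does, 0.1 kcal/mol apart, both in the conductor-like model. By charge is meant the IAO charge. The labelled atoms are S2, C3, N7, C6 and C9 as drawn: C3-C6 and S2-C9 form as new bonds, C3-N7 drops to a double bond and C6-C9 drops to a single bond. At the transition state the labelled atoms bear 0.11 e more charge, signs aside, than at the reactant end of the path. Of every 100 steps computed alike whose labelled atoms bear over 0.10 e more charge, signs aside, at the transition state, acetonitrile in the conductor-like model lowers the barrier in 71, leaves it about the same in 20 and raises it in 9: this step is one of the 20 with about the same barrier; in SMD acetonitrile leaves this step's barrier about the same.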